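`CCOC(=O)C[C@@:8]1([Cl:5])[N:1]=[N:3]1`

Notes to self on this one. C8 carries a chlorine, Cl5, and a methylene, and the ester carbonyl sits on that methylene, so the ester group is two bonds away from C8. The other two bonds of C8 go to N1 and N3, and those two nitrogens are joined to each other by a double bond, which closes a small ring around C8. The whole step, with labels, is `CCOC(=O)C[C@@:8]1([Cl:5])[N:1]=[N:3]1>>CCOC(=O)C[C:8][Cl:5].[N:1]#[N:3]`.

The step drawn here, read from left to right, is a loss of dinitrogen from a diazirine to a carbene.

Reading the drawing: C8-N1 and C8-N3 both break, and no new bond between different atoms is drawn. One molecule goes in and two come out, `CCOC(=O)C[C:8][Cl:5]` and `[N:1]#[N:3]`. N1-N3 is drawn double on the left and triple on the right. C8 ends up attached only to Cl5 and the methylene.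

Open points to work through. How long are C8-N1 and C8-N3 at the transition state? Where does that point sit between the ring and the two fragments? What happens to the charge on C8 on the way there? And how much energy does it take?

Start from the ring: the calculation has C8-N1 measuring 1.45 Å at the reactant end of the path and C8-N3 measuring 1.45 Å. The optimised structure at the saddle then has 1.76 Å for C8-N1 and 2.07 Å for C8-N3 at the transition state.

For the electronic picture, note that the charges are IAO charges and the bond orders are of Wiberg's kind, in the IAO basis, at B3LYP-D3(BJ)/def2-SVP. How far has each breaking bond come? The orders are plain enough: the bond order of C8-N1 at the transition state, 0.63, is larger than that of C8-N3, 0.50. In terms of progress, C8-N1 has made 35% of its change in bond order at the transition state, and C8-N3 has made 48% of its change in bond order. Averaged over the pair, the two breaking bonds have made 42% of their change in bond order on average, and the transition state is central. Also worth writing down is the nitrogen pair and the chlorine: the same structure has a bond order of 2.41 for N1-N3 at the transition state and a bond order of 1.15 for C8-Cl5. As for the whole path, along the path the bonds change in one stage.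

Back to the charge question. The carbon goes from C8 with a charge of 0.16 e at the reactant end of the path to C8 with a charge of -0.05 e at the transition state.

Now the energy. For the record, energies are given in electronic energy at PBE0-D3(BJ)/def2-SVP//B3LYP-D3(BJ)/def2-SVP in the gas phase, unless something else is named, and a barrier is counted from the minimum at the reactant end of the path. The climb comes out as a barrier in electronic energy above the minimum at the reactant end of the path at PBE0-D3(BJ)/def2-SVP//B3LYP-D3(BJ)/def2-SVP in the gas phase that comes to 40.7 kcal/mol. Where does the step end? For the two fragments the calculation gives a reaction energy in electronic energy between the minima at the two ends of the path at PBE0-D3(BJ)/def2-SVP//B3LYP-D3(BJ)/def2-SVP in the gas phase that comes to 20.4 kcal/mol. On the same geometries the more reliable ωB97M-V/def2-TZVP gives this step a reaction energy of +6.8 kcal/mol. ωB97M-V/def2-TZVP also gives this step a barrier of 35.1 kcal/mol, though there it is not clearly the better level.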